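`O=[C:7]=[CH2:9].C1C[CH:6]=[CH:2]O1>>O=[C:7]1[CH2:9][C@H:2]2OCC[C@@H:6]12`
`O=[C:7]=[CH:9]C(F)(F)F.C1C[CH:6]=[CH:2]O1>>O=[C:7]1[C@H:9](C(F)(F)F)[C@H:2]2OCC[C@@H:6]12`

One class holds both reactions shown: taken from left to right as drawn, either one is a [2+2] cycloaddition of a ketene with an alkene to a cyclobutanone.

The hydrogen member and the trifluoromethyl member have the same alkene on the left-hand side: a five-membered ring of one oxygen atom and four carbon atoms, with its double bond between C6 and C2, where C2 is the ring carbon bonded to the oxygen. Its partner in each reaction is a ketene, in which C7 carries the carbonyl oxygen and is doubly bonded to C9. The right-hand side of each reaction is one molecule with two fused rings: a cyclobutanone ring of C7, C9, C2 and C6 shares C2 and C6 with the five-membered ring. Two bonds form, C9-C2 and C7-C6. C9-C7 drops to a single bond, and C6-C2 drops to a single bond. The change from one member to the other lies at C9, an atom whose bonds change. In the hydrogen member, C9 carries two hydrogen atoms on each side of the reaction. In the trifluoromethyl member, C9 carries one hydrogen atom and the trifluoromethyl group on the left-hand side; on the right-hand side the group sits on the same atom, now a member of the four-membered ring and bonded to C7 and C2.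

Reactants and products keep their gas-phase structures, and the solvent model is applied to these in a single-point calculation; the four reaction energies are electronic energies, computed at B3LYP-D3(BJ)/def2-SVP; for both members the reaction energy is taken between the separate, relaxed molecules of the two sides, right-hand side less left-hand side; reaction energies are ranked with their signs, the more negative being the lower, and not ranked at 1.0 kcal/mol or less apart. Taken in the gas phase, the reaction energy is -26.0 kcal/mol in the hydrogen member's case and -28.9 kcal/mol in the trifluoromethyl member's; the difference comes to 2.9 kcal/mol, and the lower value belongs to the trifluoromethyl member. In a conductor-like polarizable continuum model of acetonitrile the reaction energy of the hydrogen member is -27.1 kcal/mol and that of the trifluoromethyl member -30.1 kcal/mol, so that the trifluoromethyl member lies 3.0 kcal/mol lower. Subtracting the hydrogen member's reaction energy from the trifluoromethyl member's gives the energy of a formal exchange: the trifluoromethyl member's reaction forwards, the hydrogen member's backwards. The shifts from the gas phase to the conductor-like model of acetonitrile are -1.1 kcal/mol (the hydrogen member) and -1.2 kcal/mol (the trifluoromethyl member); the difference was -2.9 kcal/mol and becomes -3.0 kcal/mol: a change of 0.1 kcal/mol. In this class, where 40 pairs of 53 reactions are counted, the median shift of a reaction energy is 1.5 kcal/mol in size, the median change of a difference 0.5 kcal/mol; eight in ten differences change by 0.8 kcal/mol or less; a lower member is named in the gas phase in 36 pairs; in the conductor-like model of acetonitrile that member stays lower in 36, gives way in none, and the call is too close in none; the pairs counted for the class include this pair. For one more pair from the class, the difference in the gas phase is kept as the estimate in the conductor-like model of acetonitrile, with 0.8 kcal/mol either way covering eight cases out of ten; the lower member stays the lower in 36 of 36 pairs that can be ranked; for a single reaction energy the median shift is 1.5 kcal/mol: at least twice a difference's 0.5 kcal/mol; the accuracy of the continuum model is not what these counts test. The rule, applied to this pair, misses by 0.1 kcal/mol, within the 0.8 kcal/mol allowed; the trifluoromethyl member stays the lower member, in the gas phase and in the conductor-like model of acetonitrile.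

How often such an estimate holds was counted on some computed cases of the class; for further cases it may hold less often.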